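The bonds to be made and broken stand in the reaction as drawn, `CN1[CH2:3][C:7](c2ccc(Br)cc2)=[C:5](C)[CH2:6]1>>Cn1[cH:3][c:7](-c2ccc(Br)cc2)[c:5](C)[cH:6]1.[H][H]`: H3-C3 and C6-H6 break, H3-H6 forms, C3-C7 and C5-C6 rise to double bonds, and C7-C5 drops to a single bond. The reactant, `C[C:5]1=[C:7](c2ccc(Br)cc2)[CH2:3]N(C)[CH2:6]1`, is a five-membered ring of one nitrogen and four carbons. The ring nitrogen carries a methyl group and is bonded to C3 and C6, the two methylene carbons of the ring. C7 and C5 share the one double bond of the ring; C7 bears the para-bromophenyl group and C5 a methyl group. Each methylene carbon gives up one hydrogen, H3 from C3 and H6 from C6, and the two hydrogens leave as one molecule, `[H][H]`. The equation names no second reagent. H3 and H6 find their partner in each other. What remains is the pyrrole `C[c:5]1[cH:6]n(C)[cH:3][c:7]1-c1ccc(Br)cc1`, with the same five ring atoms. C3 and C6 each keep one hydrogen and go from four bonded neighbours to three. Drawn with localised bonds, the product ring has its double bonds at C3-C7 and C5-C6 and a single bond at C7-C5. As a ledger, two carbon-hydrogen bonds and the double bond at C7-C5 give way to one hydrogen-hydrogen bond and the double bonds at C3-C7 and C5-C6. The bonds to nitrogen, the methyl groups and the para-bromophenyl group appear on both sides of the equation unchanged. How high is the saddle point between the ring and the pyrrole with its dihydrogen?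

Energies are electronic, at B3LYP-D3(BJ)/def2-SVP; the barrier is counted from the minimum at the reactant end of the path; each number in a solvent rests on single points at the gas-phase geometries and is set against the gas phase; 0.5 kcal/mol or less counts as about the same. For the departure of H3 and H6 from the ring, the calculation finds a barrier of 45.6 kcal/mol in the gas phase. Both of these hydrogens stand on ring carbons bonded to the nitrogen. The conductor-like model lowers the barrier by 1.0 kcal/mol in acetonitrile and lowers it by 0.5 kcal/mol in toluene: the second counts as about the same as in the gas phase. SMD lowers the barrier by 0.8 kcal/mol in acetonitrile and lowers it by 0.1 kcal/mol in toluene: the second counts as about the same as in the gas phase. Which of the two continuum models is used, the conductor-like one or SMD, moves the barrier by no more than 0.5 kcal/mol for either solvent. The charges are IAO charges. The named atoms are the ring carbons C3, C7, C5 and C6 and the departing hydrogens H3 and H6; at them H3-C3 and C6-H6 break, H3-H6 forms, C3-C7 and C5-C6 rise to double bonds, and C7-C5 drops to a single bond. At the transition state the named atoms bear 0.23 e less charge, signs aside, than at the reactant end of the path. Of every 100 steps computed alike whose named atoms bear over 0.10 e less charge, signs aside, at the transition state, acetonitrile in the conductor-like model lowers the barrier in 31, leaves it about the same in 35 and raises it in 34: this step is one of the 31 with the lower barrier; in SMD acetonitrile lowers this step's barrier.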